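The ring of atoms in which the bonds change has four members at the saddle point of `C/[N:6]=[CH:9]\C.C[N:5](C)[CH3:2]>>C[N:6]([CH:9](C)[N:5](C)C)[CH3:2]`. The class of this step gathers steps that start from two molecules, drawn from a public data set and recomputed at one level, in each of which, as here, two carbon-nitrogen bonds form, a carbon-nitrogen bond breaks and a carbon-nitrogen double bond becomes a single bond. In the steps of one class the same bonds change and the same ones share an atom; the members have at most 10 non-hydrogen atoms. One molecule is an imine: its double bond joins N6 to C9, N6 carries a methyl group, and C9 carries a hydrogen and another methyl group. The other molecule is trimethylamine, a tertiary amine: N5 carries three methyl groups, and the carbon of one of them is C2. Neither molecule carries a formal charge. The four atoms of the ring at the saddle point are N5, C2, N6 and C9, taken in that order around it. C2-N5 breaks and C2-N6 forms: the methyl carbon C2 is bonded to N6 in place of N5. In the same step N5-C9 forms and C9-N6 drops to a single bond. The product `C[CH:9]([N:6](C)[CH3:2])[N:5](C)C` has N5-C9 and C2-N6 as its new bonds: C9 now bears N5, N6, a methyl group and a hydrogen, while N5 and N6 each bear two methyl groups and C9. Both barriers count from the separated molecules, at B3LYP-D3(BJ)/def2-SVP in the gas phase, with geometries and harmonic frequencies of that level; in this class two molecules meet at the saddle point. The zero-point energy is the vibrational energy left at absolute zero; the saddle point's share less the starting point's is added to the electronic barrier. For this step the calculation gives 70.6 kcal/mol in electronic energy and 70.8 kcal/mol with zero-point energy: its correction is +0.2 kcal/mol. 102 steps counted for the class: a median correction of +1.2 kcal/mol, four in five between +0.1 kcal/mol and +1.9 kcal/mol; this step's correction lies inside that range. With only the electronic barrier of a further step in hand: add 1.2 kcal/mol, keep 1.1 kcal/mol as margin; at least four of five counted steps lay inside. Here: 70.6 kcal/mol plus 1.2 kcal/mol makes 71.8 kcal/mol, against 70.8 kcal/mol computed: 1.0 kcal/mol apart, inside the margin.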